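Which bonds have to be made and broken in `C/[N:3]=[N+:2](\C)[N-:4]C(=O)C(F)(F)F.O=[N+]([O-])[CH:7]=[CH2:1]>>C[N:3]1[N:2](C)[N:4](C(=O)C(F)(F)F)[CH2:1][C@@H:7]1[N+](=O)[O-]`, and how high is the barrier?

The step drawn here, read from left to right, is a 1,3-dipolar cycloaddition of an azimine to an alkene.

Two new bonds have to be made, N3-C7 and N4-C1. No bond is broken outright: every atom of the two molecules appears in the product. Two bonds change their order as drawn: N3-N2 drops to a single bond, and C7-C1 drops to a single bond.

Now look at what carries these bonds. In the azimine `C/[N:3]=[N+:2](\C)[N-:4]C(=O)C(F)(F)F` three nitrogens stand in a chain, with N2 in the middle and N3 and N4 at the ends. N3 carries a methyl group and is joined to N2 by the double bond. N2 carries a second methyl group and the formal positive charge. N4 carries the formal negative charge and a trifluoroacetyl group, attached through its carbonyl carbon. N2 stays bonded to N4 by the single bond drawn on both sides, and it forms no new bond.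

The alkene `[CH2:1]=[CH:7][N+](=O)[O-]` is nitroethene. C7 bears the nitro group and one hydrogen, and C1 is a methylene end with two hydrogens. The pairing as drawn joins N3, the methyl-bearing end of the chain, to the nitro-bearing carbon C7, and N4, the acylated end, to the methylene carbon C1.

The product `C[N:3]1[C@@H:7]([N+](=O)[O-])[CH2:1][N:4](C(=O)C(F)(F)F)[N:2]1C` holds a new five-membered ring of three nitrogens in a row and two carbons. Each ring nitrogen now bears three single bonds and no formal charge, and C7 is a stereocentre as drawn.

On geometries from B3LYP-D3(BJ)/def2-SVP throughout: electronic energies in the gas phase, with barriers from the complex of the two partners. The path computed for this step runs through the exo saddle point. The two molecules first bind to a complex that lies 13.9 kcal/mol below them at B3LYP-D3(BJ)/def2-SVP; the saddle point lies above that complex and 1.2 kcal/mol below the separated molecules: hence the barriers here count from the complex. One caution: in a basis of this size each partner borrows the other's basis functions once the two are close, which lowers the complex and the transition state by a few kcal/mol against the separated molecules (basis-set superposition). The barrier of this step: 12.7 kcal/mol at B3LYP-D3(BJ)/def2-SVP; 17.9 kcal/mol at ωB97M-V/def2-TZVP; the move, +5.2 kcal/mol. Among the 186 steps of its class computed alike the median move is +4.7 kcal/mol; between +2.8 kcal/mol and +6.3 kcal/mol lie eight of ten: this step lies inside that span. For a next step of this class computed alike: add the class's median to the barrier at B3LYP-D3(BJ)/def2-SVP and allow for 1.9 kcal/mol: in eight of ten or more of these steps the sum lay that near the barrier at ωB97M-V/def2-TZVP. This step's own sum, 17.4 kcal/mol, misses its barrier at ωB97M-V/def2-TZVP by 0.5 kcal/mol: within the allowance; without the median added the miss is 5.2 kcal/mol; this step is itself among the 186 steps counted.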